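Question: which bonds change between the labelled atoms in the step below, and what barrier and what margin belong to it?

The step as drawn is `C/[CH:6]=[CH:8]/[CH:5]=[CH:3]\[C:2](Cc1ccccc1)=[C:7]=O>>C[C@H:6]1[CH:8]=[CH:5][CH:3]=[C:2](Cc2ccccc2)[C:7]1=O`.

The step drawn here, read from left to right, is a six-electron ring closure of a dienylketene to a cyclohexa-2,4-dienone.

At one end of the chain lies the ketene unit: C7 bears the oxygen through a carbon-oxygen double bond and is doubly bonded to C2 as well. C2 bears a benzyl group, a methylene carbon joined to a phenyl ring. At the other end of the chain, C6 bears a methyl group and one hydrogen. Between these two ends stand C3, C5 and C8, each of which bears one hydrogen and no other group. The reactant is an open chain of six carbons, C7, C2, C3, C5, C8 and C6, in which double and single bonds alternate: C7-C2, C3-C5 and C8-C6 are double, C2-C3 and C5-C8 are single. The C3-C5 double bond is drawn with C2 and C8 on the same side, and the C8-C6 double bond with C5 and the methyl group on opposite sides.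

One bond forms and none breaks: C7-C6 forms, joining the two ends of the chain. The other five bonds of the chain change order. C7-C2 drops to a single bond, C3-C5 drops to a single bond and C8-C6 drops to a single bond. C2-C3 rises to a double bond and C5-C8 rises to a double bond. The carbon-oxygen double bond at C7 stands in the reactant and in the product alike.

The product has a new six-membered ring, closed by C7-C6. C7 is now a ketone carbon within the ring, and C2 keeps the benzyl group on a ring double bond. C3, C5 and C8 keep their hydrogens. C6 is now a ring carbon with four single bonds, bearing the methyl group and its hydrogen, a stereocentre drawn with one configuration.

In this class one molecule passes through the saddle point; level, geometries and harmonic frequencies: B3LYP-D3(BJ)/def2-SVP; an ideal gas, 298.15 K, 1 atm; barriers count from the minimum at the reactant end of the path. Added here are the changes in zero-point energy and thermal enthalpy and the entropy term, which is minus the temperature times the change in entropy. A correction of +0.4 kcal/mol leads from 5.4 kcal/mol in electronic energy to 5.8 kcal/mol in free energy. One molecule keeps its translation and nearly all its rotation: the entropy term alone comes to +1.3 kcal/mol. 53 reactions of the class are counted: their median correction is +1.0 kcal/mol, and four of five run from +0.6 kcal/mol to +1.2 kcal/mol; here it lies under that range. For a further reaction of the class: its electronic barrier plus 1.0 kcal/mol, margin 0.4 kcal/mol: enough in at least four of five counted reactions. Here: 6.4 kcal/mol by the sum, 5.8 kcal/mol by the calculation: 0.6 kcal/mol apart, outside the margin.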